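In `CC(C)C[C:1](=[O:2])[Si:4](C)(C)C>>CC(C)C[C:1][O:2][Si:4](C)(C)C`, Si4-O2 forms and Si4-C1 breaks. As drawn, from left to right, this step is a 1,2-shift of silicon from carbon to oxygen in an acylsilane. On the left stands a neutral acylsilane. Its carbonyl carbon C1 is double-bonded to O2 and has two further neighbours: Si4 and the methylene carbon of an isobutyl group, whose branching carbon bears two methyl groups. Si4 is the silicon of a trimethylsilyl group, with three methyl groups beside its bond to C1. O2 is terminal, bonded to C1 alone. On the right stands a siloxycarbene, again with no formal charge on any atom. O2 becomes a bridging oxygen between C1 and the silicon. The four neighbours of Si4 in this product are the three methyl carbons and O2. C1 keeps two neighbours, the methylene carbon and O2. C1-O2 drops to a single bond. C1 bears no hydrogen on either side, and in the product it is a divalent carbon, the carbene centre, with two single bonds as drawn. The geometries come from B3LYP-D3(BJ)/def2-SVP and stay the same at both levels; by reaction energy is meant the difference between the reactant and the product, each at its lowest located minimum; the comparison is of electronic energies in the gas phase. From B3LYP-D3(BJ)/def2-SVP to B3LYP-D3(BJ)/def2-TZVP this step's reaction energy goes from 30.2 kcal/mol to 26.7 kcal/mol; that is a shift of -3.5 kcal/mol. For this class (105 counted steps), the same change of level shifts the reaction energy by -3.7 kcal/mol in the median, by -4.2 kcal/mol to -3.3 kcal/mol in eight of ten; among those counted, this step lies inside that span. For a further step in this class, the class's rule gives its reaction energy at B3LYP-D3(BJ)/def2-TZVP as the one at B3LYP-D3(BJ)/def2-SVP less 3.7 kcal/mol, allowing 0.5 kcal/mol, that span's farthest reach from its median; what the margin covers is the shift's spread among the counted steps, not the error of either level. Worked on this step, 30.2 kcal/mol less 3.7 kcal/mol makes 26.5 kcal/mol, where B3LYP-D3(BJ)/def2-TZVP gives 26.7 kcal/mol; 0.2 kcal/mol apart, inside the margin.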